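Look with me at the two molecules as drawn, `C/[N+:7]([O-:4])=[CH:6]/c1ccccc1Cl` and `FC(F)(F)OC[C:3]#[CH:2]`. In the nitrone, C6 carries one hydrogen and a phenyl ring with chlorine on the ring carbon next to the point of attachment. N7 carries a methyl group and the positive formal charge, and O4 carries the negative formal charge and nothing else. In the alkyne, C2 is the end of the triple bond and bears a hydrogen. C3 bears the methylene arm, and the oxygen of that arm holds a trifluoromethyl group.

What can these two do with each other? C6 and O4 must each find a carbon of the triple bond, and there are two ways to pair them. With the substituted carbon at carbon, C6-C3 and O4-C2 form: `C/[N+:7]([O-:4])=[CH:6]/c1ccccc1Cl.FC(F)(F)OC[C:3]#[CH:2]>>C[N:7]1[O:4][CH:2]=[C:3](COC(F)(F)F)[C@H:6]1c1ccccc1Cl`. With the substituted carbon at oxygen, C6-C2 and O4-C3 form: `C/[N+:7]([O-:4])=[CH:6]/c1ccccc1Cl.FC(F)(F)OC[C:3]#[CH:2]>>C[N:7]1[O:4][C:3](COC(F)(F)F)=[CH:2][C@H:6]1c1ccccc1Cl`. Each product as drawn holds a five-membered ring with one carbon-carbon double bond, and on both paths C6-N7 drops to a single bond.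

What would you bet on from the structures alone? The forecaster reasoned that the arm on C3 would pull mildly on the electrons by induction. It reasoned that this pull would lower the empty orbitals of the alkyne and put their larger coefficient on C2. It mistakenly thought that the filled orbital of the nitrone would be largest on C6, though in a nitrone that orbital is largest on the oxygen. On that mistaken premise, orbital matching should pair C6 with C2 and leave O4 for C3. The forecaster argued that the aryl ring on C6 would stand in the way of a substituted C3. The oxygen end should accept that carbon with ease. The forecaster expected that the substituted carbon at oxygen path would have the lower barrier, and it judged that the two barriers would stand apart by a definite gap.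

Unless something else is named, barriers are counted from the separated molecules and given in electronic energy, in the gas phase, at ωB97M-V/def2-TZVP//B3LYP-D3(BJ)/def2-SVP. On the order of the two barriers, the blind forecast that the substituted carbon at oxygen path would have the lower barrier holds: the barrier in electronic energy above the separated molecules at ωB97M-V/def2-TZVP//B3LYP-D3(BJ)/def2-SVP in the gas phase on the substituted carbon at carbon path, 12.2 kcal/mol, is higher than that on the substituted carbon at oxygen path, 10.5 kcal/mol. The blind forecast of 2.5 kcal/mol for the gap by which the substituted carbon at oxygen path would lie below the other, both barriers taken in electronic energy above the separated molecules at ωB97M-V/def2-TZVP//B3LYP-D3(BJ)/def2-SVP in the gas phase, came out 0.8 kcal/mol too large, which counts as a hit.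

What do the two transition states look like? In each of them the reacting atoms form a ring of five atoms. The bond orders are of Wiberg's kind, in the IAO basis, at B3LYP-D3(BJ)/def2-SVP. Start with the path that joins the two carbons bearing substituents: C6-C3 has covered 31% of the way to its product bond order at the transition state of the substituted carbon at carbon path, and O4-C2 has covered 35% of the way to its product bond order. O4-C2 and C6-C3 are about equally far along at the transition state of the substituted carbon at carbon path. Now turn to the rival path, where C6-C2 has covered 37% of the way to its product bond order at the transition state of the substituted carbon at oxygen path, and O4-C3 has covered 30% of the way to its product bond order. The transition state is early in both paths. Set the two saddle points side by side, and the two paths are about the same in the mean share of their change in bond order that the two forming bonds have made and the synchronicity, all at the transition state.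

Where does that leave the two paths? The barrier in electronic energy above the separated molecules at ωB97M-V/def2-TZVP//B3LYP-D3(BJ)/def2-SVP in the gas phase of the substituted carbon at carbon path lies 1.7 kcal/mol above that of the substituted carbon at oxygen path. The substituted carbon at oxygen path is favoured over the substituted carbon at carbon path, of the paths computed.

And the products at the far end of each path? The reaction energy in electronic energy between the separate, relaxed molecules of the two sides at ωB97M-V/def2-TZVP//B3LYP-D3(BJ)/def2-SVP in the gas phase on the substituted carbon at oxygen path, -50.7 kcal/mol, and that on the substituted carbon at carbon path, -50.7 kcal/mol, are about the same.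

How far does the gap hang on the method? The barrier in electronic energy above the separated molecules at B3LYP-D3(BJ)/def2-SVP in the gas phase on the substituted carbon at oxygen path, 6.7 kcal/mol, and that on the substituted carbon at carbon path, 6.9 kcal/mol, are about the same.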